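How high is the barrier of this step, when one and the same saddle point can be quoted with several different numbers?

Look first at what is drawn: `C[C:4](=O)[N:2](C)/[CH:6]=[N:1]/c1cccc([N+](=O)[O-])c1>>C[C:4](=O)[N:1](c1cccc([N+](=O)[O-])c1)/[CH:6]=[N:2]/C`. On the left, N2 carries a methyl group and the acetyl group, whose carbonyl carbon is C4. N2 is also joined to C6, a carbon with one hydrogen, and C6 is double-bonded to N1, which carries the ring with the nitro group. On the right, the acetyl group sits on N1, beside that ring, and N2 keeps its methyl group and holds the double bond to C6. So C4-N1 forms and C4-N2 breaks. In the same step, N2-C6 rises to a double bond and C6-N1 drops to a single bond.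

The step drawn here, read from left to right, is a 1,3-shift of an acyl group between the two nitrogens of an amidine.

From the structures one would expect a costly passage. The forecaster pictured C4 bound to both nitrogens at once. It reasoned that this geometry would force poor angles at every atom. It thought that the lone pair of N1 would be tied up in conjugation with the imine and the nitroaryl ring, and that N1 would attack weakly, but it was mistaken about conjugation with the imine: N1 is the imine nitrogen itself, and its lone pair lies at right angles to the C6-N1 π bond. The forecaster expected the product to lie above the reactant. It reasoned that the electron-poor ring would weaken the amide stabilisation of the acetyl group. It reasoned that a methyl group on the imine nitrogen would offer less conjugative stabilisation than an aryl ring would.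

Now let us take the choices one at a time, patiently. The starting choice is this: unless something else is named, an energy here is an electronic energy at ωB97M-V/def2-TZVP on geometries from B3LYP-D3(BJ)/def2-SVP in the gas phase, and a barrier is counted from the reactant at its lowest located minimum. On that footing the calculation gives a 41.0 kcal/mol barrier in electronic energy above the reactant at its lowest located minimum at ωB97M-V/def2-TZVP//B3LYP-D3(BJ)/def2-SVP in the gas phase. As for the climb, the blind forecast of 33.0 kcal/mol for the barrier in electronic energy above the reactant at its lowest located minimum at ωB97M-V/def2-TZVP//B3LYP-D3(BJ)/def2-SVP in the gas phase lies 8.0 kcal/mol under the calculated value.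

That number still treats the nuclei as standing still. Molecules keep vibrating even at absolute zero, and zero-point energy is the energy of that unavoidable motion. With this term included, the step has a 38.9 kcal/mol barrier in electronic energy with zero-point energy above the reactant at its lowest located minimum at ωB97M-V/def2-TZVP//B3LYP-D3(BJ)/def2-SVP in the gas phase. Passing on to enthalpy, we meet a 38.9 kcal/mol barrier in enthalpy above the reactant at its lowest located minimum at ωB97M-V/def2-TZVP//B3LYP-D3(BJ)/def2-SVP in the gas phase. Next in line stands a 38.7 kcal/mol barrier in free energy (harmonic, 1 atm) above the reactant at its lowest located minimum at ωB97M-V/def2-TZVP//B3LYP-D3(BJ)/def2-SVP in the gas phase. The treatment of the low modes is a further choice, and here the step has a 38.8 kcal/mol barrier in free energy (low modes after Grimme, 1 atm) above the reactant at its lowest located minimum at ωB97M-V/def2-TZVP//B3LYP-D3(BJ)/def2-SVP in the gas phase. The standard state comes last, with a 38.7 kcal/mol barrier in free energy (harmonic, 1 M) above the reactant at its lowest located minimum at ωB97M-V/def2-TZVP//B3LYP-D3(BJ)/def2-SVP in the gas phase. Its partner entry is a 38.8 kcal/mol barrier in free energy (low modes after Grimme, 1 M) above the reactant at its lowest located minimum at ωB97M-V/def2-TZVP//B3LYP-D3(BJ)/def2-SVP in the gas phase.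

Now keep the geometries and exchange the method. On the geometries optimised at B3LYP-D3(BJ)/def2-SVP, the saddle point's and those of the minima on both sides, the barrier in electronic energy above the reactant at its lowest located minimum in the gas phase comes to 39.0 kcal/mol at B3LYP-D3(BJ)/def2-SVP, 42.7 kcal/mol at M06-2X/def2-TZVP, 38.1 kcal/mol at PBE0-D3(BJ)/def2-SVP, 40.3 kcal/mol at ωB97X-D/6-311+G(d,p) and 41.0 kcal/mol at ωB97M-V/def2-TZVP. Take these one at a time: going from B3LYP-D3(BJ)/def2-SVP to M06-2X/def2-TZVP//B3LYP-D3(BJ)/def2-SVP, in electronic energy in the gas phase, raises the barrier, counted from the reactant at its lowest located minimum, by 3.7 kcal/mol. In the same way, going from B3LYP-D3(BJ)/def2-SVP to ωB97X-D/6-311+G(d,p)//B3LYP-D3(BJ)/def2-SVP, in electronic energy in the gas phase, raises the barrier, counted from the reactant at its lowest located minimum, by 1.3 kcal/mol. The remaining comparison is this: going from B3LYP-D3(BJ)/def2-SVP to PBE0-D3(BJ)/def2-SVP//B3LYP-D3(BJ)/def2-SVP, in electronic energy in the gas phase, moves the barrier, counted from the reactant at its lowest located minimum, by 0.9 kcal/mol, which counts as about the same.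

Where does the step lead? The path has a reaction energy in electronic energy between the minima at the two ends of the path at ωB97M-V/def2-TZVP//B3LYP-D3(BJ)/def2-SVP in the gas phase that comes to 5.7 kcal/mol. It also has a reaction energy in electronic energy between the minima at the two ends of the path at B3LYP-D3(BJ)/def2-SVP in the gas phase that comes to 6.7 kcal/mol. The calculation adds a reaction energy in electronic energy between the separate, relaxed molecules of the two sides at ωB97M-V/def2-TZVP//B3LYP-D3(BJ)/def2-SVP in the gas phase that comes to 5.6 kcal/mol. The blind forecast of 3.0 kcal/mol for the reaction energy in electronic energy between the separate, relaxed molecules of the two sides at ωB97M-V/def2-TZVP//B3LYP-D3(BJ)/def2-SVP in the gas phase lies 2.6 kcal/mol under the calculated value.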